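Two bonds have to be made in `C=CC[N:1]=[N+:3]=[N-:9].O=[N+]([O-])[C:4]1=[CH:5]CCC1>>C=CC[N:1]1[N:3]=[N:9][C@@:4]2([N+](=O)[O-])CCC[C@@H:5]12`: N1-C5 and N9-C4. The allyl group stands on N1, N9 is the far end of the azide, and N3 stays in the chain between them. In the ring partner, C4 carries the nitro group and C5 carries a hydrogen. No bond breaks outright as drawn, but C5-C4 and N1-N3 each drop to a single bond. C4 ends up bearing the nitro group, N9, C5 and a ring methylene. The product has a new five-membered ring of three nitrogens and two carbons, fused to the old carbocycle.

As drawn, from left to right, this step is a 1,3-dipolar cycloaddition of an azide to an alkene.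

For a chemist weighing up this step, two questions are open. How high is the barrier to making these two bonds? And what does that figure come to when the same structures are taken to other levels?

The saddle point and the minima on both sides were optimised at B3LYP-D3(BJ)/def2-SVP, and each other level here is a single point on those geometries. Unless something else is named, an energy here is an electronic energy at B3LYP-D3(BJ)/def2-SVP in the gas phase, and a barrier is counted from the separated molecules. For the step itself, the calculation gives a barrier above the separated molecules, in electronic energy at B3LYP-D3(BJ)/def2-SVP in the gas phase that comes to 6.4 kcal/mol. The whole step carries a -33.2 kcal/mol reaction energy between the separate, relaxed molecules of the two sides, in electronic energy at B3LYP-D3(BJ)/def2-SVP in the gas phase.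

Now keep those geometries and change the basis set. What do the two figures come to then? On those geometries, the calculation returns a barrier above the separated molecules, in electronic energy at B3LYP-D3(BJ)/6-31G(d)//B3LYP-D3(BJ)/def2-SVP in the gas phase that comes to 7.0 kcal/mol. Beside it stands a -32.5 kcal/mol reaction energy between the separate, relaxed molecules of the two sides, in electronic energy at B3LYP-D3(BJ)/6-31G(d)//B3LYP-D3(BJ)/def2-SVP in the gas phase. Set against B3LYP-D3(BJ)/def2-SVP, B3LYP-D3(BJ)/6-31G(d)//B3LYP-D3(BJ)/def2-SVP moves the barrier, counted from the separated molecules, by 0.6 kcal/mol, which counts as about the same, both in electronic energy in the gas phase.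

The third level changes functional and basis set at once, on the same geometries. What does the barrier come to there? On those geometries, the calculation yields a barrier above the separated molecules, in electronic energy at ωB97X-D/6-311+G(d,p)//B3LYP-D3(BJ)/def2-SVP in the gas phase that comes to 12.7 kcal/mol. For the whole step it has a -35.4 kcal/mol reaction energy between the separate, relaxed molecules of the two sides, in electronic energy at ωB97X-D/6-311+G(d,p)//B3LYP-D3(BJ)/def2-SVP in the gas phase. Set against B3LYP-D3(BJ)/def2-SVP, ωB97X-D/6-311+G(d,p)//B3LYP-D3(BJ)/def2-SVP raises the barrier, counted from the separated molecules, by 6.3 kcal/mol, both in electronic energy in the gas phase.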